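`C[N-:6][N+:7]#[C:1]c1ccc(Cl)cc1.c1csc([CH:9]=[O:5])c1`

A methyl group sits on N6 and a para-chlorophenyl group on C1 of `C[N-:6][N+:7]#[C:1]c1ccc(Cl)cc1`; a hydrogen and a thiophene ring, joined through its carbon next to sulfur, sit on C9 of `c1csc([CH:9]=[O:5])c1`. The product side is the single molecule `C[N:6]1[N:7]=[C:1](c2ccc(Cl)cc2)[O:5][C@@H:9]1c1cccs1`.

As drawn, from left to right, this step is a 1,3-dipolar cycloaddition of a nitrile imine to a carbonyl group.

What is each molecule on the left? One is a chain of three atoms, N6, N7 and C1, with a formal negative charge on N6, a formal positive charge on N7 and a triple bond between N7 and C1; N6 and C1 are the two ends of that chain. The other is an aldehyde of thiophene, with a double bond between C9 and O5.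

Which bonds are new on the right? Two bonds form: C1-O5 and N6-C9. Each end of the chain is now bonded to one atom of the carbonyl group.

What has become of the multiple bonds? O5-C9 drops to a single bond. C1-N7, triple on the left, is drawn as a double bond on the right. The product is drawn as a neutral molecule, with the formal charges of N6 and N7 gone.

What does the new ring hold? It has five atoms: one oxygen, two nitrogens and two carbons. N6 has three neighbours on the right, the methyl carbon, N7 and C9. C9 has four different neighbours, hydrogen, the thiophene ring, O5 and N6, and the drawing gives it one definite configuration.

Electronic energies in the gas phase are used throughout; both levels are run on one set of geometries, from B3LYP-D3(BJ)/def2-SVP; reaction energies are differences between the separate, relaxed molecules of the two sides.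

For this step the calculation gives a reaction energy of -55.4 kcal/mol at M06-2X/def2-TZVP and of -58.2 kcal/mol at ωB97M-V/def2-TZVP, a shift of -2.8 kcal/mol.

For this class (80 counted steps), the shift has a median of -2.0 kcal/mol, eight of ten from -3.3 kcal/mol to -1.4 kcal/mol; not among those counted, this step lies inside that span.

Given a further step of the class, take 2.0 kcal/mol off the value at M06-2X/def2-TZVP, and the result estimates that step's reaction energy at ωB97M-V/def2-TZVP, with a margin of 1.3 kcal/mol, as far as that span reaches from the median; such a margin covers the move from one level to the other and says nothing of the error left at the second; the margin, 1.3 kcal/mol, is more than half of the median's 2.0 kcal/mol: the rule tells which way the reaction energy shifts rather than by how much.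

For this step the rule yields -55.4 kcal/mol less 2.0 kcal/mol, that is -57.4 kcal/mol; the calculation at ωB97M-V/def2-TZVP has -58.2 kcal/mol; the two values lie 0.8 kcal/mol apart, inside the margin; without the median shift the two values lie 2.8 kcal/mol apart.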